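The question is which bonds change in the step `Fc1ccccc1[C@H:4]1[CH2:8][C@H:3]2[CH:5]=[CH:11][C@@H:2]1[CH:9]=[CH:7]2>>Fc1ccccc1[CH:4]=[CH2:8].[cH:3]1[cH:5][cH:11][cH:2][cH:9][cH:7]1`, and what barrier the calculation gives for it. C3-C8 and C2-C4 have to be broken, and no bond has to be made between atoms that are unbonded in the reactant. The step drawn here, read from left to right, is a retro-Diels-Alder loss of an alkene from a bicyclooctadiene to an arene. The reactant is a bicyclic diene whose bridgehead carbons are C2 and C3, each bearing one hydrogen. Three bridges join them: C4 and C8 form the saturated bridge, with C4 bonded to C2 and C8 bonded to C3, while C11 and C5 form one alkene bridge and C9 and C7 the other. C4 bears one hydrogen and a fluorophenyl group, whose fluorine stands ortho to the ring carbon bonded to C4; C8 is a methylene carbon. The saturated bridge leaves as ortho-fluorostyrene, in which C4-C8 rises to a double bond and C8 is the methylene end of the vinyl group. The six carbons of the two alkene bridges and the bridgeheads make up the new benzene ring, each bearing one hydrogen: C3-C5, C3-C7, C11-C2 and C2-C9 gain double-bond character, and C5-C11 and C9-C7, drawn double in the reactant, are now ring bonds of the arene. Both barriers are electronic energies in the gas phase, counted from the reactant at its lowest located minimum, on geometries from B3LYP-D3(BJ)/def2-SVP. -1.1 kcal/mol: by so much this step's barrier moves from B3LYP/def2-SVP, 24.3 kcal/mol, to B3LYP-D3(BJ)/def2-SVP, 23.2 kcal/mol. For that change the class's median is -1.1 kcal/mol over 124 steps computed alike; eight of ten lie between -1.5 kcal/mol and -0.8 kcal/mol; this step lies inside that span. In eight of ten or more of these steps the class's median, added to the barrier at B3LYP/def2-SVP, gave the barrier at B3LYP-D3(BJ)/def2-SVP to within 0.4 kcal/mol: on a next step of the class computed alike allow for that much. If nothing is added, this step's barrier at B3LYP/def2-SVP is 1.1 kcal/mol off the one at B3LYP-D3(BJ)/def2-SVP; adding the median gives 23.2 kcal/mol and leaves 0.0 kcal/mol: within the allowance. This step is one of the 124 steps counted. With the geometries unchanged, a better level, ωB97M-V/def2-TZVP, gives this step a barrier of 31.5 kcal/mol.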